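`C[C@H:6](c1ccoc1)[OH:5].C1C[C:8](=[O:7])C1>>C[C:6](c1ccoc1)=[O:5].C1C[CH:8]([OH:7])C1`

`C[C@H:6](c1ncco1)[OH:5].C1C[C:8](=[O:7])C1>>C[C:6](c1ncco1)=[O:5].C1C[CH:8]([OH:7])C1`

Read from left to right, both reactions drawn here are of one class: each is an uncatalysed transfer of two hydrogens from an alcohol to a carbonyl group.

A single group separates the two reactions. The 3-furyl member carries a five-membered furan ring, joined through a ring carbon whose two ring neighbours are both carbons; the oxazol-2-yl member carries a five-membered oxazole ring, joined through the ring carbon that lies between the ring nitrogen and the ring oxygen. This group sits directly on C6, an atom that loses a bond, and everything else in the drawing is common to both members. C6 is the carbinol carbon of a secondary alcohol: it also bears a methyl group, the hydroxyl oxygen O5 and the hydrogen H6, while O5 bears H5. The partner in both members is cyclobutanone, a ketone with a four-membered ring. Its carbonyl carbon C8 is doubly bonded to O7. H6-C6 breaks and H6-C8 forms. O5-H5 breaks and H5-O7 forms. C6-O5 rises to a double bond, and C8-O7 drops to a single bond. The products are cyclobutanol and a methyl ketone with C6 as its carbonyl carbon, the ring group remaining on that carbon in each member.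

The barriers are told in electronic energy, all of them at B3LYP-D3(BJ)/def2-SVP; the zero of both barriers is the separated molecules; the energies in both media rest on the geometries optimised in the gas phase; gaps of 1.0 kcal/mol or less are left uncalled.

For the 3-furyl member the barrier in the gas phase is 17.7 kcal/mol, for the oxazol-2-yl member it is 21.5 kcal/mol; the gap is 3.8 kcal/mol, and the lower barrier is the 3-furyl member's.

The barriers in a conductor-like polarizable continuum model of acetonitrile are 19.9 kcal/mol for the 3-furyl member and 22.6 kcal/mol for the oxazol-2-yl member; between the two lies a gap of 2.7 kcal/mol, the 3-furyl member being the lower.

Between the gas phase and the conductor-like model of acetonitrile the two barriers move by +2.2 kcal/mol (the 3-furyl member) and +1.1 kcal/mol (the oxazol-2-yl member); the gap between the two, counted as the oxazol-2-yl member's barrier less the 3-furyl member's, changes from +3.8 kcal/mol to +2.7 kcal/mol, by 1.1 kcal/mol.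

With 250 pairs of 226 reactions of this class counted, the median size of a barrier's move is 2.4 kcal/mol, that of a gap's move 0.4 kcal/mol; 0.9 kcal/mol or less holds for eight of ten gaps; among the 136 pairs with a called gap in the gas phase the order is the same in the conductor-like model of acetonitrile for 111, the other way round for none and too close to call for 25; the count holds this pair too.

For a further pair of this class, take the gap in the gas phase as the estimate of the gap in the conductor-like model of acetonitrile, usually to within 0.9 kcal/mol; a single barrier is another matter: its median move, 2.4 kcal/mol, is at least twice the gap's, 0.4 kcal/mol; what is counted is how the change of medium carries through a pair, not the error of the continuum model.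

The gap of this pair moves by 1.1 kcal/mol, which lies beyond the 0.9 kcal/mol of eight in ten; the 3-furyl member has the lower barrier in the gas phase and in the conductor-like model of acetonitrile alike: the order holds.

How often such an estimate holds was counted on some computed cases of the class; for further cases it may hold less often.

With the geometries unchanged, a better level, ωB97M-V/def2-TZVP, gives gas-phase barriers of 26.9 kcal/mol for the 3-furyl member and 31.1 kcal/mol for the oxazol-2-yl member.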